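A: Here is the step. `CO[C@@H]1C(c2ccc(C#N)c(Cl)c2C)=NN2C[C:2](=[O:1])C[C@@H]12.[RuH2:3]<-1<-2(<-[C-]#[O+])<-[P](C)(C)CC[NH:5]1CC[P]2(C)C>>CO[C@@H]1C(c2ccc(C#N)c(Cl)c2C)=NN2C[C@H:2]([O-:1])C[C@@H]12.[RuH+:3]<-1<-2(<-[C-]#[O+])<-[P](C)(C)CC[NH:5]2CC[P]1(C)C`. By the drawing, C2-H3 forms while Ru3-H3 breaks. Structures and energies stem from a neural network potential named OrbMol v2.

B: What kind of step is this?

A: The change drawn is a hydride transfer from ruthenium to a carbonyl carbon, which gives an ion pair.

B: What sits on the metal?

A: In the starting complex Ru3 bears carbon monoxide and an amine pincer with two dimethylphosphino arms. Ru3 also bears H3 and a further hydride, and that further hydride stays on the metal in the end drawing. N5 is the amine nitrogen of the pincer, joined to Ru3, and it bears H5.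

B: And the ketone?

A: C2 is its carbon and O1 its oxygen. C2 sits in a ring fused to another ring, which holds a carbon-nitrogen double bond and bears a methoxy group and an aryl group with cyano, chloro and methyl substituents. The end drawing makes C2 a stereocentre bearing H3, with a negative charge on O1 and a positive charge on Ru3.

B: The drawing shows two separate molecules. How do they lie in the first minimum?

A: At the start the two drawn molecules form one complex.

B: Do we get distances there?

A: No bond lengths are given for the start and the end, as too few were checked.

B: Then go to the transition state. How far has H3 travelled?

A: At the saddle point C2-H3 comes to 1.67 Å, and at the transition state Ru3-H3 reads 1.77 Å. At the transition state the angle Ru3-H3-C2 comes to 141°.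

B: Is the carbonyl still intact?

A: O1-C2 is 1.24 Å at the transition state.

B: What is H5 doing meanwhile?

A: O1···H5 is 1.94 Å at the saddle point, and N5-H5 is 1.03 Å at the saddle. At the saddle point the angle N5-H5-O1 comes to 146°.

B: And the pincer nitrogen on the metal?

A: Ru3-N5 is 2.18 Å in the transition state.

B: In the second minimum, has H3 left the metal altogether?

A: The drawing leaves it out, but at the end H3 is still held by Ru3 as well.

B: And where does H5 end up?

A: At the end H5 is still on N5 and holds O1, and the two ions lie together as a pair.

B: On to the energies. Which ones do we use?

A: OrbMol v2 aims to copy ωB97M-V/def2-TZVPD; a small network taught at this level on like steps corrected its electronic energies.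

B: Where do we count from?

A: Values are gas-phase electronic energy, measured from the first minimum. The step needs an 8.4 kcal/mol barrier. The barrier counts from a single conformer and arrangement of the partners, and a lower one may exist.

B: And the far side?

A: The step ends 3.3 kcal/mol above its start, with a return barrier of 5.1 kcal/mol.

B: What about the moving hydrogen?

A: Electronic energies contain no zero-point energy, while a hydrogen moves in this step.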